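Look at what sits on the two reacting carbons in `CC(C)(C)[C@@H:3]([F:2])[CH2:4][SiH3:7]>>CC(C)(C)[CH:3]=[CH2:4].[F:2][SiH3:7]`. C3 carries a fluorine, F2, one hydrogen and a tert-butyl group, and with C4 as its fourth neighbour it is a stereocentre. Next door, C4 is a methylene carbon with two hydrogens and a silyl group, whose silicon, Si7, bears three hydrogens of its own. The step drawn here, read from left to right, is a four-centre beta-elimination of a 2-substituted ethylsilane. The atoms that matter run in a chain: F2, C3, C4, Si7, with the fluorine at one end and the silicon at the other. In the reactant, a single neutral molecule, these two ends share no bond. The carbon-carbon link between them is a plain single bond, and each carbon in it has four single bonds.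

The step joins the two ends of that chain. Si7-F2 forms. Si7-C4 breaks, and C3-F2 breaks, so two bonds are lost and one new bond appears. C4-C3 rises to a double bond. The tert-butyl group stays on C3 with all of its own bonds intact, and the hydrogens on C3, C4 and Si7 stay on the atoms that held them.

One molecule gives two. The first is an alkene with a new carbon-carbon double bond: C3 now bears the tert-butyl group and one hydrogen, C4 is a terminal methylene, and the stereocentre is gone. The second is fluorosilane, in which Si7 bears its three hydrogens and the new bond to F2.

Counted from the reactant at its lowest located minimum: electronic energies, gas phase, geometries from B3LYP-D3(BJ)/def2-SVP throughout. This step's barrier is 33.3 kcal/mol at B3LYP/def2-SVP and 32.2 kcal/mol at B3LYP-D3(BJ)/def2-SVP: it moves by -1.1 kcal/mol. The class's own record, 86 steps computed alike: a median move of -0.4 kcal/mol, eight of ten from -1.7 kcal/mol to +0.1 kcal/mol: this step lies inside that span. The class's median move, -0.4 kcal/mol, is small: what counts on a next step of this class computed alike is the allowance: the barrier at B3LYP/def2-SVP with the median added came within 1.3 kcal/mol of the barrier at B3LYP-D3(BJ)/def2-SVP in eight of ten or more of these steps. On this step itself 33.3 kcal/mol with the median added gives 32.9 kcal/mol, 0.7 kcal/mol from the 32.2 kcal/mol at B3LYP-D3(BJ)/def2-SVP: within that allowance; with nothing added the two barriers lie 1.1 kcal/mol apart; this step is itself among the 86 steps counted.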